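What could the forecaster see, and what could it not? It saw the structures on both sides of the step and the list of bonds that change. It saw the level and the medium as well. It saw no number of the calculation: no energy, no length, no bond order. The drawn step runs `CC(=O)OC[C:7](/[CH:1]=[CH:4]/COC[CH:9]=[CH2:3])=[CH2:5]>>CC(=O)OC[C:7]1=[CH:1][C@H:4]2COC[C@H:9]2[CH2:3][CH2:5]1`.

The step drawn here, read from left to right, is an intramolecular Diels-Alder reaction.

What do the structures themselves show? In the reactant, C5, C7, C1 and C4 make up a chain of two conjugated double bonds, one between C7 and C5 and one between C1 and C4. C7 carries an acetoxymethyl group. A third double bond lies between C9 and C3, at the end of an allyl ether arm. That arm joins C4 to C9 through a chain of three atoms: a methylene, an oxygen and a second methylene. C4-C9 and C5-C3 form as new bonds. C1-C7 rises to a double bond, and C4-C1, C7-C5 and C9-C3 each drop to a single bond. The product holds a six-membered carbocycle fused to a five-membered ring that contains the oxygen.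

How high should the barrier be? The forecaster reasoned that neither the allyl ether arm nor the substituent on C7 would activate the step. It expected a thermal, nearly neutral reaction. The forecaster argued that the barrier would come from the lost conjugation and from the cost of gathering the short tether into a forming ring. It thought the intramolecular setting would spare most of the entropy cost of a bimolecular step. The forecaster concluded that these items would come to one figure for the free-energy barrier.

How long should the forming bonds be at the transition state? The forecaster reasoned that the short chain would hold C4 and C9 close to each other. It reasoned that the unsubstituted methylene ends C5 and C3 would stay further apart. It expected C4-C9 to be the shorter forming bond and C5-C3 to be the longer one.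

Where should the transition state sit? The forecaster reasoned that forming bonds of ordinary length would place it about midway along the path. It expected a central transition state, neither clearly early nor clearly late.

Does the path pause anywhere between its two ends? The path has a single stage.

Which lengths does the saddle point have? The optimised structure has C4-C9 at 2.32 Å at the transition state. The forecast of 2.20 Å for C4-C9 was 0.12 Å too short, which counts as a hit. The other pair of carbons shows C5-C3 at 2.21 Å. The forecast of 2.38 Å for C5-C3 was 0.17 Å too long. C5-C3 at the transition state, 2.21 Å, is shorter than C4-C9, 2.32 Å. The forecast that C4-C9 would be the shorter forming bond does not hold. The finished rings have C4-C9 at 1.55 Å at the product end of the path and C5-C3 at 1.53 Å.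

How high is the climb? Unless something else is named, an energy here is a free energy (low modes after Grimme, 1 atm) at ωB97M-V/def2-TZVP on geometries from B3LYP-D3(BJ)/def2-SVP in the gas phase, and a barrier is counted from the minimum at the reactant end of the path. Two trial media come first. Going from the gas phase to a conductor-like polarizable continuum model of acetonitrile at B3LYP-D3(BJ)/def2-SVP, in electronic energy, moves the barrier, counted from the reactant at its lowest located minimum, by 0.5 kcal/mol, which counts as about the same. Going from the gas phase to the SMD (solvation model based on density) continuum model of toluene at B3LYP-D3(BJ)/def2-SVP, in electronic energy, moves the barrier, counted from the reactant at its lowest located minimum, by 0.3 kcal/mol, which counts as about the same. Then come the levels of theory, one beside the other. On the geometries optimised at B3LYP-D3(BJ)/def2-SVP, the saddle point's and those of the minima on both sides, the barrier in free energy (low modes after Grimme, 1 atm) above the minimum at the reactant end of the path in the gas phase comes to 17.8 kcal/mol at B3LYP-D3(BJ)/def2-SVP, 22.4 kcal/mol at B3LYP/6-31G(d), 17.8 kcal/mol at B3LYP-D3(BJ)/6-31G(d), 15.5 kcal/mol at PBE0-D3(BJ)/def2-SVP and 23.4 kcal/mol at ωB97M-V/def2-TZVP. The blind forecast of 29.0 kcal/mol for the barrier in free energy (low modes after Grimme, 1 atm) above the minimum at the reactant end of the path at ωB97M-V/def2-TZVP//B3LYP-D3(BJ)/def2-SVP in the gas phase was 5.6 kcal/mol too high.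

What does the whole step come to? The calculation assigns it a reaction energy in free energy (low modes after Grimme, 1 atm) between the minima at the two ends of the path at ωB97M-V/def2-TZVP//B3LYP-D3(BJ)/def2-SVP in the gas phase that comes to -37.7 kcal/mol.

What do the atoms of the new bonds carry? Charges are IAO charges and bond orders are Wiberg bond orders in the IAO basis, at B3LYP-D3(BJ)/def2-SVP. The tethered pair starts with -0.13 e on C4 at the reactant end of the path and -0.14 e on C9. The saddle point gives this pair -0.14 e on C4 at the transition state and -0.14 e on C9. The methylene ends start with -0.29 e on C5 at the reactant end of the path and -0.28 e on C3. At the saddle point they carry -0.25 e on C5 at the transition state and -0.27 e on C3.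

How far have the bonds come at that point? The forming bonds show a C4-C9 bond order of 0.29 and a C5-C3 bond order of 0.38. Three other bonds carry a C4-C1 bond order of 1.52, a C7-C5 bond order of 1.48 and a C9-C3 bond order of 1.54. The single bond that links the two conjugated double bonds carries a C1-C7 bond order of 1.34. C4-C9 has covered 30% of the way to its product bond order, and C5-C3 has covered 37% of the way to its product bond order. The two forming bonds have made 33% of their change in bond order on average, and the step has a synchronicity of 0.89 at the transition state. The blind forecast that the transition state would be central does not hold: the transition state is early.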